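Take `C/[C:3]([CH3:5])=[CH:8]/[CH:9]=[N:2]/c1cccc(C#N)c1>>C[C:3](=[CH2:5])/[CH:8]=[CH:9]\[NH:2]c1cccc(C#N)c1`: what comes to mind at the look of it? The forecaster thought of H5-C5 as a strong bond that would have to be partly broken in a strongly bent chain.

As drawn, from left to right, this step is a [1,5] sigmatropic shift of hydrogen from a methyl group, cis to the imine carbon and facing the lone pair of nitrogen, to the nitrogen of a 1-azadiene, giving a dienamine.

What can be read off the drawing alone? H5 starts on C5, a methyl carbon bonded to C3, and ends on N2, the imine nitrogen that carries the aryl ring with its cyano group. H5-C5 breaks and H5-N2 forms. Along the chain, C5-C3 rises to a double bond and C8-C9 rises to a double bond, while C3-C8 drops to a single bond and C9-N2 drops to a single bond.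

What would all this cost, and what would the top of the climb look like? The forecaster reasoned that the bent chain and the partial loss of H5-C5 would be the main expense of the barrier. It argued that nitrogen would be a better acceptor of hydrogen than carbon and would help a little. The forecaster judged that conjugation of the aryl group with the nitrogen lone pair should leave the two ends roughly balanced in energy. A step so balanced should leave the hydrogen roughly midway, with a central transition state. The forecaster reasoned that H5-N2 should be slightly shorter than H5-C5 at that point, since a bond from nitrogen to hydrogen would be intrinsically shorter.

None of that can be taken on trust, so each item needs its number. The opening question is how far H5 has moved from C5. The calculation starts from H5-C5 at 1.10 Å at the reactant end of the path. The saddle point has H5-C5 at 1.40 Å at the transition state; the forecast of 1.38 Å for H5-C5 is 0.02 Å shorter than the calculated value and counts as a hit.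

And how close has H5 come to N2? The same structure has H5-N2 at 1.32 Å; the forecast of 1.30 Å for H5-N2 is 0.02 Å shorter than the calculated value and counts as a hit. Beyond it stands H5-N2 at 1.02 Å at the product end of the path.

Lengths alone leave open how much of each bond is really there, and that needs a measure of its own. Here bond orders are Wiberg bond orders in the IAO basis and charges are IAO charges, at B3LYP-D3(BJ)/def2-SVP. What has happened in the chain by the saddle point? The calculation shows a C5-C3 bond order of 1.34 at the transition state beside a C8-C9 bond order of 1.39. The remaining two bonds of the chain stand at a C3-C8 bond order of 1.41 and a C9-N2 bond order of 1.46.

Around the moving hydrogen the same structure has an H5-N2 bond order of 0.44 and an H5-C5 bond order of 0.44. Set against the two ends of the path, H5-N2 stands at 50% of its change in bond order, and H5-C5 stands at 53% of its change in bond order. On average the two forming and breaking bonds stand at 52% of their change in bond order. The optimised structure also has a synchronicity of 0.96 at the transition state.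

Where, then, does the saddle point stand on the path? At the transition state, H5-C5 and H5-N2 are about equally far along. The path has a single stage. The blind forecast that the transition state would be central holds: the transition state is central.

What does the charge do on the three atoms at the heart of the shift? For the hydrogen, the pair to compare is H5 with a charge of 0.16 e at the reactant end of the path beside H5 with a charge of 0.22 e at the transition state. The carbon it leaves offers C5 with a charge of -0.39 e at the reactant end of the path beside C5 with a charge of -0.46 e at the transition state. The nitrogen offers N2 with a charge of -0.28 e at the reactant end of the path beside N2 with a charge of -0.25 e at the transition state.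

Only the energy remains to be asked for, and an energy means nothing until its terms are named: the level is ωB97M-V/def2-TZVP//B3LYP-D3(BJ)/def2-SVP in the gas phase and the energies are given in free energy (low modes after Grimme, 1 M), unless something else is named; a barrier is counted from the minimum at the reactant end of the path. How do the two ends compare? The calculation gives a reaction energy in free energy (low modes after Grimme, 1 M) between the minima at the two ends of the path at ωB97M-V/def2-TZVP//B3LYP-D3(BJ)/def2-SVP in the gas phase that comes to 3.7 kcal/mol.

And how high is the climb between them? The answer is a barrier in free energy (low modes after Grimme, 1 M) above the minimum at the reactant end of the path at ωB97M-V/def2-TZVP//B3LYP-D3(BJ)/def2-SVP in the gas phase that comes to 26.9 kcal/mol. The blind forecast of 32.0 kcal/mol for the barrier in free energy (low modes after Grimme, 1 M) above the minimum at the reactant end of the path at ωB97M-V/def2-TZVP//B3LYP-D3(BJ)/def2-SVP in the gas phase lies 5.1 kcal/mol over the calculated value.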